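The bonds to be made and broken, by their atom labels, can be read from the reaction as drawn: `O=c1o[cH:1][c:6](C(F)(F)F)[cH:3][cH:5]1.CO[C:7]#[CH:4]>>CO[C:7]1=[CH:4][C@H:5]2C(=O)O[C@@H:1]1[C:6](C(F)(F)F)=[CH:3]2`. As drawn, from left to right, this step is a Diels-Alder reaction of a 2-pyrone with an alkyne.

The pyrone is a six-membered ring of five carbons and one oxygen: the carbonyl carbon, the ring oxygen, then C1, C6, C3 and C5 in turn, with C5 closing back onto the carbonyl carbon. C1 carries a hydrogen and is bonded to the ring oxygen. C6 carries the trifluoromethyl group. C3 and C5 each carry a hydrogen. The partner is methoxyacetylene, with a triple bond between C7 and C4: C7 carries the methoxy group through its oxygen, and C4 is the terminal carbon with its hydrogen.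

Two new bonds have to be made. C5-C4 forms, joining the hydrogen-bearing end of the alkyne to the ring carbon next to the carbonyl carbon. C1-C7 forms, joining the methoxy-bearing end to the ring carbon next to the ring oxygen. Nothing is broken outright: every bond of the pyrone ring stays in place, and the rest is a change of order. C6-C1 and C5-C3, drawn double in the pyrone, each drop to a single bond. C3-C6, drawn single, rises to a double bond. C4-C7 drops from a triple to a double bond.

The product has a new six-membered carbon ring through C1, C7, C4, C5, C3 and C6, and the ester bridge of carbonyl carbon and ring oxygen spans C1 and C5, each of which now bears one hydrogen and three ring bonds.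

Counted from the separated molecules; in this class two molecules meet at the saddle point; all at B3LYP-D3(BJ)/def2-SVP in the gas phase, the geometries and harmonic frequencies too. Zero-point energy is what a molecule's vibrations keep at absolute zero; a barrier takes in its change from starting point to saddle point. The barrier goes from 17.2 kcal/mol in electronic energy to 17.9 kcal/mol with zero-point energy: by +0.7 kcal/mol. 157 reactions counted for the class: a median correction of +0.7 kcal/mol, four in five between +0.5 kcal/mol and +1.0 kcal/mol. For a further reaction of the class: its electronic barrier plus 0.7 kcal/mol, margin 0.3 kcal/mol: enough in at least four of five counted reactions. 17.2 kcal/mol plus 0.7 kcal/mol makes 17.9 kcal/mol; computed: 17.9 kcal/mol; the gap, 0.0 kcal/mol, lies inside the margin.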